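What can be known before any calculation? The forecaster had the drawn reaction, the level and the medium; it had no energy and no distance. The drawing was this: `C=C1C(S[C@H](CCCCCCCC)[C@H]1[C@]([O-:10])([NH+:9]1CCCC1)OCC(F)(F)F)=O.[nH:4]1[c:8](=[O:6])cccc1>>C(C[C@@H]1[C@H](C(C(=O)S1)=C)[C@]([OH:10])([N:9]1CCCC1)OCC(F)(F)F)CCCCCC.[OH:6][c:8]1[n:4]cccc1`. What happens here is a proton relay via 2-pyridone which converts a zwitterionic tetrahedral adduct into the neutral form.

Read off the structures, the substrate carries H9 on a positively charged N9 and has a negatively charged O10 on the same carbon. The pyridone carries H4 on N4, and O6 sits on C8 next to N4. In the products the former H4 stands on O10 and the former H9 on O6. Two bonds break, N9-H9 and N4-H4, and two form, O10-H4 and H9-O6. Three things have to be known: how high the barrier is, and how long N9-H9 and N4-H4 are at the saddle point.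

The forecaster reasoned that the separated charges of the substrate would be poorly stabilised in the gas phase because nothing would screen them. Cancelling both charges should be strongly downhill even after paying for the hydroxypyridine form. The forecaster concluded that such a step should have an early barrier and should need only slight motion of the heavy atoms. On the lengths, the forecaster argued that the alkoxide at O10 would exert the strongest pull. H4 should therefore be the proton further across, with N4-H4 strongly stretched at the transition state. This should leave the pyridone ring with pyridonate character and should make O6 more basic. The forecaster expected N9-H9 to be the less stretched of the two and to be clearly elongated all the same. It reasoned that a strong contact with O6 should stretch this bond in the reactants.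

How large is the barrier, then? Before an answer counts, its basis has to be stated. Both energies and geometries were computed with a neural network potential named OrbMol v2. The scale is gas-phase electronic energy, from the reactant-side minimum; at the reactant end the molecules form one complex. The step faces a 4.0 kcal/mol barrier. The blind guess of 3.0 kcal/mol for the barrier lies 1.0 kcal/mol under the calculated value. One conformer and arrangement of the partners was followed, and a lower one may exist.

What lies between the two sides in energy? The computation returns a 0.4 kcal/mol reaction energy between the minima at either end, the products staying together as one complex. At this level and between these complexes, the guess of a strongly downhill step does not hold.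

Next come the bonds, and a bond order needs a definition. Wiberg bond orders stem from GFN2-xTB. What do the two forming bonds look like at the transition state? O10-H4 at the saddle, 1.16 Å, is shorter than H9-O6, 1.52 Å. Those distances compare with an O10-H4 length of 0.99 Å at the path's product end and an H9-O6 distance of 1.02 Å at the path's end. Do lengths alone tell how far each bond has come? The saddle point also shows a bond order of 0.50 for O10-H4 at the saddle point and a bond order of 0.17 for H9-O6. The carbon-oxygen bond O6-C8 has a bond order of 1.39 for O6-C8. The two bonds that break show a bond order of 0.72 for N9-H9 and a bond order of 0.37 for N4-H4.

What remains is the stretch of the breaking bonds. How long is N9-H9? The optimised structures give N9-H9 at 1.04 Å at the reactant end, against an N9-H9 distance of 1.08 Å in the transition state. The guess of 1.18 Å for N9-H9 is 0.10 Å longer than the calculated value. And N4-H4? Its distances are an N4-H4 distance of 1.06 Å at the reactant end of the path and an N4-H4 distance of 1.35 Å in the transition state. The guess of 1.35 Å for N4-H4 is exactly the calculated value. The potential aims to copy ωB97M-V/def2-TZVPD. To agree with DFT on steps of this kind, the energy of the saddle point was lowered by three tenths of a kcal/mol. Zero-point energy is left out of the electronic energies, and a hydrogen moves in this step.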